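`CC(=O)[C@@H](C)[c:3]1[n:7][s:1][c:2](=O)[o:4]1`

Notes to self, starting with the groups on the reacting atoms. C3 carries the one substituent of the ring: a stereocentre with a hydrogen, a methyl group and an acetyl group, so the ketone carbonyl stands one carbon away from C3. C2 carries a carbonyl oxygen outside the ring. N7, S1 and O4 carry nothing beyond their ring neighbours. The reaction as drawn: `CC(=O)[C@@H](C)[c:3]1[n:7][s:1][c:2](=O)[o:4]1>>CC(=O)[C@@H](C)[C:3]#[N+:7][S-:1].O=[C:2]=[O:4]`. As drawn, from left to right, this step is a loss of carbon dioxide from a 1,3,4-oxathiazol-2-one to a nitrile sulfide.

The reactant is a single neutral molecule with a five-membered ring made of two carbons, a nitrogen, a sulfur and an oxygen. Going round it, C3 is bonded to N7, N7 to S1, S1 to C2, C2 to O4, and O4 back to C3. The bond between C3 and N7 is the one double bond inside the ring. S1 and O4 each hold two single bonds within the ring, and C2 sits between them as a carbonyl carbon.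

Two bonds break: C3-O4 and S1-C2. These are the two ring bonds that tie the unit of C2, O4 and the carbonyl oxygen to the rest of the molecule, so one ring gives two separate molecules. In the same step C3-N7 rises to a triple bond and C2-O4 rises to a double bond.

New in the open-chain product: C3 bears the side chain and a triple bond to N7, N7 has a formal plus charge, and S1 is a terminal atom with a formal minus charge. New in the small product: C2 has double bonds to both its oxygens, and O4 is bonded to C2 alone. The stereocentre, its methyl group and the acetyl group are drawn the same on both sides.

Counted from the reactant at its lowest located minimum; in this class one molecule passes through the saddle point; all at B3LYP-D3(BJ)/def2-SVP, geometries and harmonic frequencies too, as an ideal gas at 298.15 K and 1 atm. From electronic to Gibbs free energy a barrier adds three changes: zero-point energy, thermal enthalpy, and entropy times minus the temperature. In electronic energy 32.8 kcal/mol, in free energy 29.8 kcal/mol: this reaction's correction comes to -3.0 kcal/mol. By itself the entropy term is -1.4 kcal/mol: on one molecule's way to the saddle point, translation and nearly all rotation stay as they were. In the 197 reactions counted for this class the median correction is -3.4 kcal/mol, four in five from -4.0 kcal/mol to -2.9 kcal/mol; here it lies inside that range. Taking 3.4 kcal/mol off the electronic barrier of each of these reactions gave the one in free energy to within 0.6 kcal/mol in at least four cases in five: the margin to keep. Here: 29.4 kcal/mol with the median correction, 29.8 kcal/mol by the calculation: 0.4 kcal/mol apart, inside the margin.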